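Student: When somebody quotes the barrier of this rearrangement, which number do they mean?

Tutor: Start with the structures. In `CCOC(=O)[CH-:4][S@+:9](C)[CH2:1][CH:5]=[CH2:6]` the carbon C4 carries a formal negative charge and sits between the ester group and the sulfur S9, which carries the formal positive charge. S9 also bears a methyl group and an allyl group, attached through the methylene C1; C5 and the terminal C6 complete that allyl chain. To reach `CCOC(=O)[C@@H:4]([CH2:6][CH:5]=[CH2:1])[S:9]C`, C6-C4 forms and C1-S9 breaks. In the same step C5-C1 rises to a double bond, and C6-C5 drops to a single bond. The product is drawn with no formal charges, with the ester group and the methylthio group both on C4.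

From these structures the forecaster reasoned that the allyl group should already lie close to C4. It thought that the ester group would spread the negative charge and would raise the climb somewhat. The forecaster argued that an unsolvated, charge-separated reactant would sit high in energy, so that the climb should stay low. For the energy of reaction it expected a strong release, since charge separation would vanish and a strong carbon-carbon bond would replace a weak bond to sulfur. The forecaster judged that losing the conjugation between ester and carbanion would take back part of that release.

Now a convention is needed: barriers are counted from the reactant at its lowest located minimum; unless something else is named they are given in electronic energy, in the gas phase, at ωB97M-V/def2-TZVP//B3LYP-D3(BJ)/def2-SVP. In that convention the saddle point stands as a 17.6 kcal/mol barrier in electronic energy above the reactant at its lowest located minimum at ωB97M-V/def2-TZVP//B3LYP-D3(BJ)/def2-SVP in the gas phase. On the height of the climb, the blind forecast of 13.0 kcal/mol for the barrier in electronic energy above the reactant at its lowest located minimum at ωB97M-V/def2-TZVP//B3LYP-D3(BJ)/def2-SVP in the gas phase came out 4.6 kcal/mol too low. The blind forecast of -42.0 kcal/mol for the reaction energy in electronic energy between the separate, relaxed molecules of the two sides at ωB97M-V/def2-TZVP//B3LYP-D3(BJ)/def2-SVP in the gas phase came out 7.4 kcal/mol too low.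

Next, change the kind of energy step by step. With vibrations at rest included, the calculation gives a 16.9 kcal/mol barrier in electronic energy with zero-point energy above the reactant at its lowest located minimum at ωB97M-V/def2-TZVP//B3LYP-D3(BJ)/def2-SVP in the gas phase. Thermal terms then lead to a 16.6 kcal/mol barrier in enthalpy above the reactant at its lowest located minimum at ωB97M-V/def2-TZVP//B3LYP-D3(BJ)/def2-SVP in the gas phase. The entropy term brings a 17.4 kcal/mol barrier in free energy (harmonic, 1 atm) above the reactant at its lowest located minimum at ωB97M-V/def2-TZVP//B3LYP-D3(BJ)/def2-SVP in the gas phase. Treating the soft vibrations differently yields a 17.2 kcal/mol barrier in free energy (low modes after Grimme, 1 atm) above the reactant at its lowest located minimum at ωB97M-V/def2-TZVP//B3LYP-D3(BJ)/def2-SVP in the gas phase. The standard state of a free energy for dissolved species is a fixed reference concentration of one mole per litre, in place of a reference pressure. Quoted for that state, the computed value is a 17.4 kcal/mol barrier in free energy (harmonic, 1 M) above the reactant at its lowest located minimum at ωB97M-V/def2-TZVP//B3LYP-D3(BJ)/def2-SVP in the gas phase.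

Finally, the starting point of the count. Following the path back from the saddle point to the minimum where it ends, one finds a 17.6 kcal/mol barrier in electronic energy above the minimum at the reactant end of the path at ωB97M-V/def2-TZVP//B3LYP-D3(BJ)/def2-SVP in the gas phase.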